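`[Pd+:4](<-[OH:1][B-:6]([c:5]1ccc(F)cc1)(O)O)(<-[P:2](C(C)C)(C(C)C)C(C)C)[c:3]1c(C)c(/N=C2/NC(=O)/C(S2)=C2\c3cc(CC)ccc3NC2=O)ccc1`

Palladium holds C3, P2 and O1 on both sides of this step, and the side chain on the ring of C3 stays untouched, which is the place to start with your question of what the aryl hop costs.

`[Pd+:4](<-[OH:1][B-:6]([c:5]1ccc(F)cc1)(O)O)(<-[P:2](C(C)C)(C(C)C)C(C)C)[c:3]1c(C)c(/N=C2/NC(=O)/C(S2)=C2\c3cc(CC)ccc3NC2=O)ccc1>>[Pd:4]([c:3]1cccc(c1C)/N=C1/NC(=O)/C(S1)=C1/C(Nc2c1cc(cc2)CC)=O)([c:5]1ccc(F)cc1)(<-[OH:1][B:6](O)O)<-[P:2](C(C)C)(C(C)C)C(C)C`

What happens here is an aryl transfer from boron to palladium (a transmetalation). On palladium you can read the aryl carbon C3, whose ring carries a methyl group and the nitrogen-linked ring system, along with P2 and the hydroxyl oxygen O1. P2 belongs to triisopropylphosphine. Boron B6 carries O1, two further hydroxyl groups and, through C5, a fluorine-bearing benzene ring. C5 already touches Pd4 at the start, though the drawing shows no bond between the two. Pd4-C5 forms and C5-B6 breaks. OrbMol v2 (a neural network potential) yielded the energies and structures.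

A forecaster looked at the same drawing and saw a cationic palladium centre in which O1 was held only weakly against the strong donor C3, yet stayed on as the tether between boron and metal. The forecaster took B6 for an electron-rich borate whose carbon-boron bond was already polarised and primed to release its aryl group to the electrophilic metal. With the ipso carbon already in contact, much of the organisational cost seemed paid, leaving a short shift in a four-membered arrangement while boron relaxed toward neutral boric acid. Charge separation collapsing along the path looked strongly favourable in the gas phase, pointing to a downhill step with an early-to-middle saddle point. Against this stood the phosphine opposite the incoming carbon, the crowding from its isopropyl groups, and the para fluorine, which slightly weakened the nucleophilicity of the aryl group. The forecaster therefore settled on a modest barrier, with C5 bridging at the saddle and the carbon-boron bond stretched only moderately.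

Now for what the calculation found. Counting starts at the first minimum, in gas-phase electronic energy. On this scale the path passes a saddle point 11.7 kcal/mol above the start. A single initial conformer underlies the barrier. The forecast of 8.0 kcal/mol for the barrier was 3.7 kcal/mol too low. End minus start comes to -0.1 kcal/mol, and the two count as level. At this level of theory, the guess of a downhill step did not hold. The potential was fitted to ωB97M-V with def2-TZVPD.

Follow the forming bond first. At the top of the barrier Pd4-C5 comes to 2.15 Å; it is 2.34 Å in the starting form and 2.04 Å in the final form. For the forming bond at the transition state the forecast stood at 2.27 Å, 0.12 Å too long.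

Now turn to boron. In the starting form C5-B6 is 1.66 Å, at the top of the barrier 2.02 Å. The guess of 1.84 Å for the breaking bond at the saddle point turned out 0.18 Å too short. The sum of the three oxygen-boron-oxygen angles at B6 goes from 329° in the starting form to 343° at the top of the barrier and to 360° in the final form.

Finally, look around the metal. Around Pd4, C5 faces P2 and O1 faces C3 at the top of the barrier. The angle P2-Pd4-C5 runs from 179° at the top of the barrier to 177° in the final form. The angle C3-Pd4-C5 goes from 100° through 88° at the top of the barrier to 83°. Pd4-C3 keeps the value 1.98 Å from start to end. Pd4-O1 is 2.15 Å in the starting form and 2.19 Å at the top of the barrier.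

That answers your question for this stretch of the path. This is a single step of the cycle, from a complex treated as formed.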